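I start from the drawing: `COc1ccc([C:2]#[N+:5][S-:9])cc1.C[C:1]#[C:4]Br>>COc1ccc(-[c:2]2[n:5][s:9][c:4](Br)[c:1]2C)cc1`

Partner A is `COc1ccc([C:2]#[N+:5][S-:9])cc1`, which bears C2, N5 and S9, and partner B is `C[C:1]#[C:4]Br`, which bears C1 and C4. I look at the reacting atoms one by one. C2 carries a benzene ring with a methoxy group para to it. N5 sits between C2 and S9, with the formal positive charge on N5 and the formal negative charge on S9. C1 carries a methyl group. C4 carries a bromine atom. In the product, both groups stay where they were, and the aryl ring stays on C2.

The step drawn here, read from left to right, is a 1,3-dipolar cycloaddition of a nitrile sulfide to an alkyne.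

Two bonds form: C2-C1 and S9-C4. The product holds a five-membered ring. I now have my questions. How far apart are the closing atoms at the saddle point? How far has each new bond come there? What has become of the two triple bonds? How high is the climb, and where does the step end?

Distances go first. The optimised structure shows 2.43 Å for C2-C1 and 2.62 Å for S9-C4 at the transition state. The ring bonds end up with C2-C1 measuring 1.45 Å at the product end of the path and S9-C4 measuring 1.73 Å.

Now I need a yardstick: the bond orders are of Wiberg's kind, in the IAO basis and the charges are IAO charges, at B3LYP-D3(BJ)/def2-SVP. With that in hand, I take each new bond in turn. C2-C1 has made 16% of its change in bond order at the transition state, and S9-C4 has made 21% of its change in bond order. The two forming bonds have made 18% of their change in bond order on average. The saddle point is early.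

Next, the triple bonds, C2-N5 and C1-C4. The calculation has a C2-N5 bond order of 2.19 at the transition state and a C1-C4 bond order of 2.53.

Does the path hold an intermediate? The path runs in one stage.

Which orbital pairing has the narrower gap? The gap from the HOMO of partner A to the LUMO of partner B at B3LYP-D3(BJ)/def2-SVP, 5.8 eV, is larger than the gap from the HOMO of partner B to the LUMO of partner A at B3LYP-D3(BJ)/def2-SVP, 5.3 eV. And the charge on S9? I find -0.11 e on S9 at the reactant end of the path and 0.06 e on S9 at the transition state.

On to the climb. Barriers are counted from the complex of the two partners; unless something else is named they are given in free energy (low modes after Grimme, 1 M), in the gas phase, at ωB97X-D/def2-SVP//B3LYP-D3(BJ)/def2-SVP. For this step I get a 22.4 kcal/mol barrier in free energy (low modes after Grimme, 1 M) above the complex of the two partners at ωB97X-D/def2-SVP//B3LYP-D3(BJ)/def2-SVP in the gas phase.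

What does it cost to bend each partner into shape? The electronic distortion energy of partner A at B3LYP-D3(BJ)/def2-SVP in the gas phase, 12.4 kcal/mol, and that of partner B, 13.0 kcal/mol, are about the same. I also want the energy balance of the saddle point. The 12.4 kcal/mol of electronic energy to distort partner A, the 13.0 kcal/mol of electronic energy to distort partner B and the electronic interaction energy of -14.4 kcal/mol between them add up to the barrier of 11.0 kcal/mol in electronic energy above the separated molecules at B3LYP-D3(BJ)/def2-SVP in the gas phase.

Where does the step end? The path arrives at a reaction energy in free energy (low modes after Grimme, 1 M) between the minima at the two ends of the path at ωB97X-D/def2-SVP//B3LYP-D3(BJ)/def2-SVP in the gas phase that comes to -72.4 kcal/mol.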